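The bonds to make in `Cl[C:3]#[N+:5][N-:7]c1ccccc1.CS[C:8]#[C:9]C>>CS[c:8]1[c:3](Cl)[n:5][n:7](-c2ccccc2)[c:9]1C` are C3-C8 and N7-C9. As drawn, from left to right, this step is a 1,3-dipolar cycloaddition of a nitrile imine to an alkyne.

The nitrile imine is `Cl[C:3]#[N+:5][N-:7]c1ccccc1`, a chain of three atoms running C3, N5, N7. C3 is a carbon that carries a chlorine atom and is joined to N5 by a triple bond. N5 is a nitrogen drawn with a positive charge, and it has only C3 and N7 as neighbours. N7 is a nitrogen drawn with a negative charge, and it carries a phenyl group.

The alkyne is `C[C:9]#[C:8]SC`, with C8 and C9 joined by a triple bond. C8 carries a methylthio group through its sulfur atom, and C9 carries a methyl group. The two ends of the alkyne differ, and the drawing joins the sulfur-bearing end C8 to the chlorine-bearing C3, and the methyl-bearing end C9 to the phenyl-bearing N7.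

The product is `CS[c:8]1[c:3](Cl)[n:5][n:7](-c2ccccc2)[c:9]1C`, a pyrazole, drawn without formal charges. Its ring of five atoms runs C3, N5, N7, C9, C8 and closes back to C3, which makes three carbons and two nitrogens. Every atom of the two reactants stands in this one molecule, and the drawing shows no atom leaving. The triple bond between C3 and N5 appears on the right as a ring bond between the same two atoms, and the triple bond between C8 and C9 likewise.

One set of geometries, optimised at B3LYP-D3(BJ)/def2-SVP, serves both levels; a reaction energy is the difference between the separate, relaxed molecules of the two sides; all energies are electronic energies in the gas phase. For this step the calculation gives a reaction energy of -110.4 kcal/mol at M06-2X/def2-TZVP and of -115.7 kcal/mol at ωB97M-V/def2-TZVP, a shift of -5.3 kcal/mol. Over 384 counted steps of this class, the shift has a median of -4.0 kcal/mol, eight of ten from -5.1 kcal/mol to -3.1 kcal/mol; this step is among those counted and lies under that span. On a further step of the class, take 4.0 kcal/mol off the value at M06-2X/def2-TZVP, and the result estimates its reaction energy at ωB97M-V/def2-TZVP, usually to within 1.1 kcal/mol, that span's farthest reach from its median; the margin is on the shift between the two levels alone, not on how accurate either level is. Applied to this step, the rule turns -110.4 kcal/mol into -114.4 kcal/mol (less 4.0 kcal/mol), where ωB97M-V/def2-TZVP gives -115.7 kcal/mol, 1.3 kcal/mol away, outside the margin.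

How often such an estimate holds was counted on some computed cases of the class; for further cases it may hold less often.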